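In the alkyne `[CH:7]#[C:9]CC(=O)OCC`, the two carbons of the triple bond carry different groups. C7 bears a hydrogen and nothing else, whereas C9 bears a methylene group, and that methylene links it to the carbonyl carbon of the ethyl ester group. The other molecule, `[N-:2]=[N+:1]=[O:4]`, is a chain of three atoms with no substituent: O4 at one end, N1 in the middle with a formal positive charge, and N2 at the other end with a formal negative charge.

The step as drawn is `[N-:2]=[N+:1]=[O:4].CCOC(=O)C[C:9]#[CH:7]>>CCOC(=O)C[c:9]1[n:2][n:1][o:4][cH:7]1`. As drawn, from left to right, this step is a 1,3-dipolar cycloaddition of nitrous oxide to an alkyne. Two bonds form, O4-C7 and N2-C9, so oxygen ends up on the hydrogen-bearing carbon and nitrogen on the carbon with the methylene group. The product ring, as drawn, has five members. At the saddle point the reacting atoms form a ring of five atoms. That saddle point and the minima on both sides were optimised at B3LYP-D3(BJ)/def2-SVP, and every other level here is a single point on those geometries.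

How high is the barrier, and how far does that number differ from level to level on the same structures? What does each level give for the reaction energy? For what comes next, unless something else is named, barriers are counted from the separated molecules and given in electronic energy, in the gas phase, at B3LYP-D3(BJ)/def2-SVP.

The shifts come before the barriers. Two of the levels carry the functional's name from the geometry's own level on another basis set. In the calculation, going from B3LYP-D3(BJ)/def2-SVP to B3LYP/6-31G(d)//B3LYP-D3(BJ)/def2-SVP, in electronic energy in the gas phase, raises the barrier, counted from the separated molecules, by 2.2 kcal/mol (this shift includes the effect of dropping the dispersion correction). Next, going from B3LYP-D3(BJ)/def2-SVP to B3LYP-D3(BJ)/6-31G(d)//B3LYP-D3(BJ)/def2-SVP, in electronic energy in the gas phase, lowers the barrier, counted from the separated molecules, by 2.0 kcal/mol. The remaining two levels carry other functionals. Here, going from B3LYP-D3(BJ)/def2-SVP to PBE0-D3(BJ)/def2-SVP//B3LYP-D3(BJ)/def2-SVP, in electronic energy in the gas phase, moves the barrier, counted from the separated molecules, by 0.4 kcal/mol: the two values count as about the same. Finally, going from B3LYP-D3(BJ)/def2-SVP to ωB97M-V/def2-TZVP//B3LYP-D3(BJ)/def2-SVP, in electronic energy in the gas phase, raises the barrier, counted from the separated molecules, by 5.3 kcal/mol.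

What, then, are the barriers themselves, taken in the same order? The starting point of the sequence is a 23.3 kcal/mol barrier in electronic energy above the separated molecules at B3LYP-D3(BJ)/def2-SVP in the gas phase. The next entry is a 25.5 kcal/mol barrier in electronic energy above the separated molecules at B3LYP/6-31G(d)//B3LYP-D3(BJ)/def2-SVP in the gas phase. After it comes a 21.3 kcal/mol barrier in electronic energy above the separated molecules at B3LYP-D3(BJ)/6-31G(d)//B3LYP-D3(BJ)/def2-SVP in the gas phase. The fourth level has a 23.7 kcal/mol barrier in electronic energy above the separated molecules at PBE0-D3(BJ)/def2-SVP//B3LYP-D3(BJ)/def2-SVP in the gas phase. The sequence closes with a 28.6 kcal/mol barrier in electronic energy above the separated molecules at ωB97M-V/def2-TZVP//B3LYP-D3(BJ)/def2-SVP in the gas phase.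

The remaining question concerns the two ends of the step, again in the same order of levels. The geometry's own level gives a reaction energy that comes to -47.5 kcal/mol in electronic energy between the separate, relaxed molecules of the two sides at B3LYP-D3(BJ)/def2-SVP in the gas phase. Beside it stands a reaction energy that comes to -48.0 kcal/mol in electronic energy between the separate, relaxed molecules of the two sides at B3LYP/6-31G(d)//B3LYP-D3(BJ)/def2-SVP in the gas phase. The third value is a reaction energy that comes to -52.0 kcal/mol in electronic energy between the separate, relaxed molecules of the two sides at B3LYP-D3(BJ)/6-31G(d)//B3LYP-D3(BJ)/def2-SVP in the gas phase. The fourth is a reaction energy that comes to -53.6 kcal/mol in electronic energy between the separate, relaxed molecules of the two sides at PBE0-D3(BJ)/def2-SVP//B3LYP-D3(BJ)/def2-SVP in the gas phase. The fifth is a reaction energy that comes to -47.8 kcal/mol in electronic energy between the separate, relaxed molecules of the two sides at ωB97M-V/def2-TZVP//B3LYP-D3(BJ)/def2-SVP in the gas phase.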